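Every atom keeps the same neighbours on both sides of this step, and each molecule is drawn alike at its two ends. The step, each time, is a rotation about the bond from carbon to nitrogen of a tertiary amide. Only the placing of groups around that bond differs between the two forms. A neural network potential named OrbMol v2 supplied both geometries and energies. Here are the three molecules, taken one at a time.

`COc1ccc(C(C)(C)C)cc1CN[C@H]1[C@H](C(C)(C)C)[C@@H:1](C(=O)O)[N:3]([C:4](=[O:5])[C@@H:6]2CCCCO2)[C@H:2]1c1ccccc1` is compound P. N3 sits in a five-membered ring, flanked by C1, which carries a carboxylic acid, and by C2, which carries a phenyl ring. The carbon next to C1 bears a tertiary butyl group, and the carbon next to C2 bears an amine leading to a substituted benzyl group. C4 carries O5 and joins C6, a ring carbon bonded to the oxygen of a six-membered ring. C1 and C2 of compound P trade places: C1 is on the side of O5 in the starting form, C2 in the final form. C4-C6 of compound P turns as well on the way.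

`Cc1cc[nH][c:7]1[C:9](=[O:8])[N:12]1[CH2:10]c2cc(C(=O)Nc3ccccc3)nn2CC[CH2:11]1` is compound Q. N12 belongs to a seven-membered ring fused to a pyrazole. C10 stands between N12 and the pyrazole, while C11 starts a chain of methylene groups running round to a pyrazole nitrogen. C9 carries O8 and joins C7 of a pyrrole, with a methyl group on the neighbouring ring carbon. The side of O8 of compound Q is held by C11 in the starting form and by C10 in the final form. A turn about C7-C9 of compound Q comes with the motion.

`CN1CCN([CH2:13][C:18]([N:14]2[CH2:15][C@H](n3nc(-c4ccc(Oc5ccccc5)cc4)c4c(N)ncnc43)CC[CH2:17]2)=[O:16])CC1` is compound R. N14 sits in a six-membered ring. C15 neighbours the ring carbon that bears a fused pair of aromatic rings, and C17 is a methylene on the other flank. C18 carries O16 and joins C13, a methylene leading to a methylated piperazine. The side of O16 of compound R is held by C17 in the starting form and by C15 in the final form. A turn about C13-C18 of compound R comes with the motion.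

How do the three barriers rank? Gas-phase electronic energy is meant, measured from the first minimum. The tally opens with a saddle point 10.6 kcal/mol above the start for compound Q, followed by a 16.7 kcal/mol barrier for compound R. The last entry is a climb of 22.3 kcal/mol to the saddle point for compound P. Each barrier comes from one starting conformer only. Set in a line, the three give one order. From the lowest barrier to the highest the order is compound Q, compound R, compound P. The moving bond tells its own part of the story in each case. C9-N12 of compound Q moves from 1.38 Å through 1.45 Å at the top of the barrier to 1.38 Å. C18-N14 of compound R reads 1.44 Å at the top of the barrier, against 1.36 Å in the starting form and 1.36 Å in the final form. At the top of the barrier C4-N3 of compound P comes to 1.43 Å; it is 1.36 Å in the starting form and 1.36 Å in the final form. These are different molecules, so a gap in barrier need not come from the axis alone. Their two ends also deserve a look. The end of compound P lies 3.0 kcal/mol above the start. The second minimum of compound Q sits 1.1 kcal/mol above the first. A single saddle point was computed in each molecule, and more may exist. The end minus the start of compound R is 0.2 kcal/mol, too little to call one the lower. The potential approximates ωB97M-V with def2-TZVPD.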